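In `C[C:9]#[N+:1][CH-:4]/[C:2](C)=[C:8](/c1ccc(Cl)cc1)[CH3:7]>>C/[CH:9]=[N:1]/[CH:4]=[C:2](/C)[C:8](c1ccc(Cl)cc1)=[CH2:7]`, the bond H7-C9 has to be made and the bond H7-C7 has to be broken. As drawn, from left to right, this step is a [1,6] shift of hydrogen from a methyl group, cis to the dipole on the far carbon of the vinyl group, to the nitrile carbon of a C-vinyl nitrile ylide, giving a 2-azatriene.

The reactant is the open chain `C[C:9]#[N+:1][CH-:4]/[C:2](C)=[C:8](\[CH3:7])c1ccc(Cl)cc1`. At one end a methyl group stands on C9, and C9 is triply bonded to N1, which carries the formal positive charge. N1 is joined to C4, a carbon with one hydrogen and the formal negative charge. C4 is joined to C2, which bears a methyl group of its own and a double bond to C8. C8 carries the para-chlorophenyl group and the methyl carbon C7, and H7 is one of the three hydrogens on C7. The chain from C7 through C8, C2, C4 and N1 to C9 has six atoms, with C7 and C9 at its two ends. In the reactant C9 bears no hydrogen.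

The product is `[CH2:7]=[C:8](/[C:2](C)=[CH:4]\[N:1]=[CH:9]\C)c1ccc(Cl)cc1`. C7-C8 rises to a double bond, C2-C4 rises to a double bond, and C8-C2 drops to a single bond. C9 now bears the former H7 beside its methyl group and is doubly bonded to N1, C7 is a methylene end, and the formal charges on N1 and C4 are gone.

Electronic energies in the gas phase, barriers from the reactant at its lowest located minimum; both levels on geometries from B3LYP-D3(BJ)/def2-SVP. -1.3 kcal/mol: by so much this step's barrier moves from M06-2X/def2-TZVP, 15.0 kcal/mol, to ωB97M-V/def2-TZVP, 13.7 kcal/mol. Over 166 steps of the class, computed alike, that change has a median of -1.0 kcal/mol; its middle eight tenths run from -1.5 kcal/mol to -0.7 kcal/mol: this step lies inside that span. The class's median added to the barrier at M06-2X/def2-TZVP estimates the barrier at ωB97M-V/def2-TZVP for a next step computed alike, 0.5 kcal/mol being the allowance: in eight of ten cases or more a counted step stayed within the allowance. With no median added, this step's two barriers, 15.0 kcal/mol and 13.7 kcal/mol, are 1.3 kcal/mol apart; the median puts the sum at 14.0 kcal/mol, a distance of 0.3 kcal/mol: within the allowance. This step is one of the 166 steps counted.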